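The bonds to be made and broken are read from the drawn step, `C1CC1[N+:9](=[CH2:2])[O-:4].O=[N+]([O-])[C:7]1=[CH:8]CCC1>>O=[N+]([O-])[C@@:7]12CCC[C@@H:8]1[O:4][N:9](C1CC1)[CH2:2]2`: C2-C7 forms, O4-C8 forms, and none of the drawn bonds breaks. One partner has N9 at its centre: this atom carries a cyclopropyl group, a double bond to the methylene carbon C2 and the oxygen O4, with a formal positive charge on N9 and a formal negative charge on O4. The other partner is a five-membered carbon ring with a double bond between C7 and C8; C7 bears the nitro group and C8 bears one hydrogen. C2-N9 drops to a single bond, and C7-C8 drops to a single bond. The product holds a new five-membered ring of C2, C7, C8, O4 and N9, fused to the carbon ring at C7 and C8, with the nitro group still on C7 and the cyclopropyl group still on N9.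

The step drawn here, read from left to right, is a 1,3-dipolar cycloaddition of a nitrone to an alkene. The ring that holds the reacting double bond sits under the dipole's middle atom, and the group on that ring's reacting carbon points away from that atom.

The saddle point and the minima on both sides were optimised at B3LYP-D3(BJ)/def2-SVP in the gas phase, and that is the geometry's own level. Every other level below is a single point on those structures. Two questions are open. What does going from the geometry's own level to each of the others do to the barrier of this step? And how high, level by level, is that barrier? Unless the sentence names something else, read every energy as electronic energy at B3LYP-D3(BJ)/def2-SVP in the gas phase and every barrier as measured from the separated molecules.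

The dispersion term is the place to start: at B3LYP-D3(BJ)/def2-SVP, in electronic energy, the D3(BJ) dispersion term lowers the barrier, counted from the separated molecules, by 9.7 kcal/mol. Next the basis set alone is changed: going from B3LYP-D3(BJ)/def2-SVP to B3LYP-D3(BJ)/def2-TZVP//B3LYP-D3(BJ)/def2-SVP, in electronic energy in the gas phase, raises the barrier, counted from the separated molecules, by 6.0 kcal/mol. A new functional with a new basis set comes after that: going from B3LYP-D3(BJ)/def2-SVP to ωB97X-D/6-311+G(d,p)//B3LYP-D3(BJ)/def2-SVP, in electronic energy in the gas phase, raises the barrier, counted from the separated molecules, by 4.8 kcal/mol. The remaining two levels share a functional and differ in basis set. Taking them in turn, going from B3LYP-D3(BJ)/def2-SVP to PBE0-D3(BJ)/def2-TZVP//B3LYP-D3(BJ)/def2-SVP, in electronic energy in the gas phase, raises the barrier, counted from the separated molecules, by 3.6 kcal/mol. For the other of the pair, going from B3LYP-D3(BJ)/def2-SVP to PBE0-D3(BJ)/def2-SVP//B3LYP-D3(BJ)/def2-SVP, in electronic energy in the gas phase, lowers the barrier, counted from the separated molecules, by 1.7 kcal/mol.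

Now the barriers themselves, in the same order. At the geometry's own level the calculation has a 3.0 kcal/mol barrier above the separated molecules, in electronic energy at B3LYP-D3(BJ)/def2-SVP in the gas phase. The same structures with the dispersion term removed carry a 12.7 kcal/mol barrier above the separated molecules, in electronic energy at B3LYP/def2-SVP//B3LYP-D3(BJ)/def2-SVP in the gas phase. Next in line is a 9.0 kcal/mol barrier above the separated molecules, in electronic energy at B3LYP-D3(BJ)/def2-TZVP//B3LYP-D3(BJ)/def2-SVP in the gas phase, and after it comes a 7.8 kcal/mol barrier above the separated molecules, in electronic energy at ωB97X-D/6-311+G(d,p)//B3LYP-D3(BJ)/def2-SVP in the gas phase. The pair that share a functional close the list, and it opens with a 6.6 kcal/mol barrier above the separated molecules, in electronic energy at PBE0-D3(BJ)/def2-TZVP//B3LYP-D3(BJ)/def2-SVP in the gas phase. For the remaining level there are two starting points, and the calculation reports a 1.3 kcal/mol barrier above the separated molecules, in electronic energy at PBE0-D3(BJ)/def2-SVP//B3LYP-D3(BJ)/def2-SVP in the gas phase and a 10.6 kcal/mol barrier above the complex of the two partners, in electronic energy at PBE0-D3(BJ)/def2-SVP//B3LYP-D3(BJ)/def2-SVP in the gas phase. One caution: in a basis of this size each partner borrows the other's basis functions once the two are close, which lowers the complex and the transition state by a few kcal/mol against the separated molecules (basis-set superposition).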